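`c1ccc(O[c:1]2[n:6][n:3][cH:9][n:11][n:4]2)cc1.[CH:7]#[CH:10]>>c1ccc(O[C@:1]23[N:6]=[N:3][C@H:9]([N:11]=[N:4]2)[CH:10]=[CH:7]3)cc1`

`CC(=O)N(C)[c:1]1[n:6][n:3][cH:9][n:11][n:4]1.[CH:7]#[CH:10]>>CC(=O)N(C)[C@:1]12[N:6]=[N:3][C@H:9]([N:11]=[N:4]1)[CH:10]=[CH:7]2`

The two reactions drawn here belong to one class: read from left to right, each is a Diels-Alder reaction of an azine with an alkyne.

What stays the same in both: the partner is ethyne, C7 and C10 joined by a triple bond, one hydrogen on each. The other molecule is built on a tetrazine, a six-membered ring running C1, N6, N3, C9, N11, N4 and back to C1. So C1 and C9 have the pair N6-N3 on one side and the pair N4-N11 on the other, and C9 carries a hydrogen.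

The bond changes are shared as well. Two bonds form, C1-C7 and C9-C10, and nothing is drawn as breaking. C7-C10 drops to a double bond. C1-N4, C1-N6, N11-C9 and N3-C9: each drops to a single bond. N4-N11 and N6-N3: each rises to a double bond.

The one group that is changed sits on C1, an atom that gains a bond. In the phenoxy member, C1 carries the oxygen of a phenoxy group, a benzene ring attached through that oxygen. In the acetyl(methyl)amino member, C1 carries a nitrogen that bears a methyl group and an acetyl group.

Each product is a bicycle with C1 and C9 as bridgeheads, linked by three two-atom bridges: N6-N3, N4-N11 and C7-C10. C1 keeps its group and C9 its hydrogen, and all four nitrogens are still in place.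

Both media use one set of geometries, optimised in the gas phase; all barriers here are electronic energies from one level, B3LYP-D3(BJ)/def2-SVP; the two barriers have the same kind of zero: the separated molecules; two barriers that lie 1.0 kcal/mol or less apart count as too close to call.

In the gas phase the barrier is 14.3 kcal/mol for the phenoxy member and 14.5 kcal/mol for the acetyl(methyl)amino member; at 0.2 kcal/mol apart the two are too close to call.

For the phenoxy member the barrier in a conductor-like polarizable continuum model of acetonitrile is 16.3 kcal/mol, for the acetyl(methyl)amino member it is 14.4 kcal/mol; the acetyl(methyl)amino member's is the lower by 1.9 kcal/mol.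

The phenoxy member's barrier moves by +2.0 kcal/mol from the gas phase to the conductor-like model of acetonitrile, the acetyl(methyl)amino member's by -0.1 kcal/mol; the gap between the two, counted as the acetyl(methyl)amino member's barrier less the phenoxy member's, changes from +0.2 kcal/mol to -1.9 kcal/mol, by 2.1 kcal/mol.

Among 50 counted pairs that 50 reactions of the class form, a barrier's move has a median size of 0.4 kcal/mol, a gap's move one of 0.6 kcal/mol, and eight of ten gaps move by no more than 1.1 kcal/mol; among the 22 pairs with a called gap in the gas phase the order is the same in the conductor-like model of acetonitrile for 14, the other way round for 1 and too close to call for 7; this pair is one of those counted.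

With a further pair of the class in view, carry the gap over from the gas phase to the conductor-like model of acetonitrile unchanged and allow 1.1 kcal/mol, which covers eight cases of ten; a barrier's own median move, 0.4 kcal/mol, does not exceed a gap's 0.6 kcal/mol; what is counted is what the change of medium does to a pair's gap, not the error of the continuum model.

Worked on this pair: a move of 2.1 kcal/mol, beyond the allowance of 1.1 kcal/mol; the order of the two is too close to call in the gas phase and called in the conductor-like model of acetonitrile, with the acetyl(methyl)amino member the lower.

How often such an estimate holds was counted on some computed cases of the class; for further cases it may hold less often.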